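The reactant `COc1ccc(C2=CCOC(=O)[C@@H]2C)cc1` is built on a six-membered ring that contains an ester group. With its atoms labelled it reads `COc1ccc([C:8]2=[CH:5][CH2:3][O:4][C:6](=O)[C@@H:9]2C)cc1`. A para-methoxyphenyl group sits on C8, and C8 is joined by a ring double bond to C5. C5 carries one hydrogen and is bonded to the methylene carbon C3, which in turn is bonded to the ring oxygen O4. O4 belongs to the ester group, whose carbonyl carbon C6 is bonded to C9. C9 bears a methyl group and one hydrogen, and its bond to C8 closes the ring. The aryl group and the methyl group therefore stand on neighbouring ring atoms, and both of these atoms are reacting atoms.

The step as drawn is `COc1ccc([C:8]2=[CH:5][CH2:3][O:4][C:6](=O)[C@@H:9]2C)cc1>>COc1ccc(/[C:8]([CH:5]=[CH2:3])=[CH:9]/C)cc1.O=[C:6]=[O:4]`. The step drawn here, read from left to right, is a retro-hetero-Diels-Alder loss of carbon dioxide from a 3,6-dihydro-2-pyranone to a diene.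

Two bonds break, C9-C6 and C3-O4. C9-C8, C5-C3 and O4-C6 each rise to a double bond, and C8-C5 drops to a single bond. The four carbons C3, C5, C8 and C9 stay joined as the chain of the diene `[CH2:3]=[CH:5]/[C:8](=[CH:9]\C)c1ccc(OC)cc1`, with the aryl group still on C8 and the methyl group still on C9. O4 and C6 depart with the carbonyl oxygen as carbon dioxide, `O=C=O`.

From these structures alone, one would expect a single saddle point and no stable intermediate. The forecaster reasoned that the path would run in one stage. The forecaster judged C3-O4 to be the weaker and more polar of the two breaking bonds. It reasoned that stretching this bond would spread partial positive charge over C3, C5 and C8. The para-methoxyphenyl group on C8 was expected to stabilise that charge as a strong donor. The forecaster thought the methyl group on C9 only a weak donor and C9-C6 the stronger bond, so C9-C6 should lag behind C3-O4. The transition state would then sit roughly midway between the reactant and product geometries. For the height of the barrier, the forecaster reasoned that two single bonds would have to be disrupted with only partial compensation from the growing pi system. The donor aryl group should lower the barrier somewhat relative to an unsubstituted ring, and the forecaster's estimate would rest on these two considerations.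

Now to the calculation. Energies are given in electronic energy at B3LYP-D3(BJ)/def2-SVP in the gas phase, unless something else is named, and a barrier is counted from the minimum at the reactant end of the path. Charges are IAO charges and bond orders are Wiberg bond orders in the IAO basis.

On the shape of the path: the blind forecast that the path would run in one stage holds: the path runs in one stage. Where does the transition state lie? The transition state comes at 49% of the stretch of the path in which the bonds change. As to its place between the two ends, the blind forecast that the transition state would be central holds: judged by how far the bond changes have come, the transition state is central.

The atoms to watch in the molecule are the two ends of each breaking bond. 50% into the stretch of the path in which the bonds change, the electronic energy at B3LYP-D3(BJ)/def2-SVP in the gas phase stands at 40.9 kcal/mol above the minimum at the reactant end of the path; C9-C6 is 1.71 Å long (bond order 0.68), C3-O4 is 2.25 Å long (0.25). The height of the climb comes out as a barrier in electronic energy above the minimum at the reactant end of the path at B3LYP-D3(BJ)/def2-SVP in the gas phase that comes to 40.9 kcal/mol. Beside it stands a barrier in electronic energy above the minimum at the reactant end of the path at ωB97M-V/def2-TZVP//B3LYP-D3(BJ)/def2-SVP in the gas phase that comes to 46.6 kcal/mol. The blind forecast of 38.0 kcal/mol for the barrier in electronic energy above the minimum at the reactant end of the path at B3LYP-D3(BJ)/def2-SVP in the gas phase was 2.9 kcal/mol too low.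

Do the two breaking bonds change together, or one after the other? At the transition state, C3-O4 is further along than C9-C6. Over the whole stretch, C3-O4 reaches half of its change at 35% of the stretch of the path in which the bonds change, and C9-C6 reaches half of its change at 64% of that stretch. For the sequence of the two bonds, the blind forecast that C3-O4 would change before C9-C6 along the path holds: along the path C9-C6 lags behind C3-O4.

The same two breaking bonds are the ones to look at once more, toward the close of the stretch. 97% into the stretch of the path in which the bonds change, the electronic energy at B3LYP-D3(BJ)/def2-SVP in the gas phase stands at 19.4 kcal/mol above the minimum at the reactant end of the path; C9-C6 is 2.34 Å long (bond order 0.10), C3-O4 is 2.60 Å long (0.02). The point at 97% of that stretch is not the path's end: its energy stands 20.1 kcal/mol above the minimum at the product end of the path. Overall the step has a reaction energy in electronic energy between the minima at the two ends of the path at B3LYP-D3(BJ)/def2-SVP in the gas phase that comes to -0.7 kcal/mol.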